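`CO/[CH:3]=[CH:4]/[CH:2]=[CH:11]\[CH:6]=[CH:9]/[CH2:1]C`

The question is how high the barrier of the step below stands, and from which kind of energy and which starting point that figure is counted. In the reactant, C3 carries the methoxy group and a double bond to C4, while C1 at the far end of the chain is saturated, carries a methyl group and holds H1. The reaction as drawn is `CO/[CH:3]=[CH:4]/[CH:2]=[CH:11]\[CH:6]=[CH:9]/[CH2:1]C>>CO[CH2:3]\[CH:4]=[CH:2]/[CH:11]=[CH:6]\[CH:9]=[CH:1]/C`. The bond H1-C1 breaks and H1-C3 forms. C4-C3, C11-C2 and C9-C6 each drop to a single bond, and C2-C4, C6-C11 and C1-C9 each rise to a double bond. The step drawn here, read from left to right, is a [1,7]-sigmatropic hydrogen shift.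

The forecaster reasoned that the chain must curl into a coil to bring both ends within reach of the hydrogen. The forecaster judged that the cis double bonds would make that coil accessible. It expected the crossing to cost part of the pi conjugation and the stretching of a strong carbon-hydrogen bond. It expected a barrier somewhat lower than that of a simple uncatalysed hydrogen transfer, since it reasoned that the cyclic delocalized array would stabilize the crossing. For the reaction energy, the forecaster reasoned that the conjugation of the oxygen lone pair with the triene would be lost once C3 was saturated. It expected the methyl-capped alkene of the product to compensate only in part. It assumed that the triene conjugation would be preserved on both sides. The forecaster concluded that the step should be close to thermoneutral and tilted slightly uphill.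

The level is ωB97M-V/def2-TZVP//B3LYP-D3(BJ)/def2-SVP in the gas phase and the energies are given in electronic energy, unless something else is named; a barrier is counted from the reactant at its lowest located minimum. The calculation finds a 32.1 kcal/mol barrier in electronic energy above the reactant at its lowest located minimum at ωB97M-V/def2-TZVP//B3LYP-D3(BJ)/def2-SVP in the gas phase. The blind forecast of 26.0 kcal/mol for the barrier in electronic energy above the reactant at its lowest located minimum at ωB97M-V/def2-TZVP//B3LYP-D3(BJ)/def2-SVP in the gas phase was 6.1 kcal/mol too low.

Now the kinds of energy, one after the other. The count with zero-point energy gives a 28.9 kcal/mol barrier in electronic energy with zero-point energy above the reactant at its lowest located minimum at ωB97M-V/def2-TZVP//B3LYP-D3(BJ)/def2-SVP in the gas phase. Enthalpy comes next, with a 28.1 kcal/mol barrier in enthalpy above the reactant at its lowest located minimum at ωB97M-V/def2-TZVP//B3LYP-D3(BJ)/def2-SVP in the gas phase. The harmonic treatment of free energy yields a 31.2 kcal/mol barrier in free energy (harmonic, 1 atm) above the reactant at its lowest located minimum at ωB97M-V/def2-TZVP//B3LYP-D3(BJ)/def2-SVP in the gas phase. Going from electronic energy to free energy (harmonic, 1 atm) at B3LYP-D3(BJ)/def2-SVP in the gas phase moves the barrier, counted from the reactant at its lowest located minimum, by 0.9 kcal/mol, which counts as about the same. Treating the low modes after Grimme yields a 30.1 kcal/mol barrier in free energy (low modes after Grimme, 1 atm) above the reactant at its lowest located minimum at ωB97M-V/def2-TZVP//B3LYP-D3(BJ)/def2-SVP in the gas phase.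

The standard state says at which concentration of a dissolved species its free energy is counted. On that footing the harmonic treatment has a 31.2 kcal/mol barrier in free energy (harmonic, 1 M) above the reactant at its lowest located minimum at ωB97M-V/def2-TZVP//B3LYP-D3(BJ)/def2-SVP in the gas phase. The low-mode treatment has a 30.1 kcal/mol barrier in free energy (low modes after Grimme, 1 M) above the reactant at its lowest located minimum at ωB97M-V/def2-TZVP//B3LYP-D3(BJ)/def2-SVP in the gas phase.

The starting point of the count can be moved as well. Taken from the end of the path itself, the figure is a 22.7 kcal/mol barrier in electronic energy above the minimum at the reactant end of the path at ωB97M-V/def2-TZVP//B3LYP-D3(BJ)/def2-SVP in the gas phase.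

Where does the step lead? The step has a reaction energy of -0.2 kcal/mol in electronic energy between the minima at the two ends of the path at ωB97M-V/def2-TZVP//B3LYP-D3(BJ)/def2-SVP in the gas phase. It also has a reaction energy of 1.8 kcal/mol in electronic energy between the minima at the two ends of the path at B3LYP-D3(BJ)/def2-SVP in the gas phase. It shows a reaction energy of 6.8 kcal/mol in electronic energy between the separate, relaxed molecules of the two sides at ωB97M-V/def2-TZVP//B3LYP-D3(BJ)/def2-SVP in the gas phase. The blind forecast of 1.0 kcal/mol for the reaction energy in electronic energy between the separate, relaxed molecules of the two sides at ωB97M-V/def2-TZVP//B3LYP-D3(BJ)/def2-SVP in the gas phase was 5.8 kcal/mol too low.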